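On the board stands `Cl[C:3]([CH:8]=[C:6]=[O:2])=[O:4].N#Cc1cccc([CH:5]=[O:10])c1>>N#Cc1cccc([C@H:5]2[O:4][C:3](Cl)=[CH:8][C:6](=[O:2])[O:10]2)c1`, and the bonds we have to make are O4-C5 and C6-O10. No bond breaks as drawn. C3-C8 rises to a double bond, while O4-C3, C8-C6 and C5-O10 each drop to a single bond.

Now we make one change. The partner that carries the 3-cyanophenyl group is `N#Cc1cccc([CH:5]=[O:10])c1`, and we swap it for `[O:10]=[CH:5]C1OCCO1`, which carries the 1,3-dioxolan-2-yl group. The other partner, `[O:2]=[C:6]=[CH:8][C:3](=[O:4])Cl`, stays as it is. In the first case C5 is joined to a carbon of a benzene ring, with the cyano group at the meta position. In the second, C5 is joined to the ring carbon that stands between the two oxygens of the dioxolane. Either way, the varied group sits directly on C5, an atom that gains a bond in O4-C5 and whose bond to O10 drops to a single bond. Neither group changes any of its own bonds in the step.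

What does the swap do to the barrier? Does it touch only the bond on its own carbon, O4-C5, or C6-O10 as well? How evenly do the bonds change, and where does the step end?

We begin with the barrier, and we agree on our terms: barriers are counted from the separated molecules; unless something else is named they are given in electronic energy, in the gas phase, at ωB97M-V/def2-TZVP//B3LYP-D3(BJ)/def2-SVP. In the calculation, from the 1,3-dioxolan-2-yl member to the 3-cyanophenyl member the barrier in electronic energy above the separated molecules at ωB97M-V/def2-TZVP//B3LYP-D3(BJ)/def2-SVP in the gas phase goes up by 2.0 kcal/mol, from 3.3 kcal/mol to 5.3 kcal/mol.

Now we turn to the two transition states, and we fix the remaining terms: bond orders are Wiberg bond orders in the IAO basis and charges are IAO charges, at B3LYP-D3(BJ)/def2-SVP. Looking at both members, the transition state is early in both members. Setting them side by side, the two members are about the same in the mean share of their change in bond order that the two forming bonds have made, the charge on O4, the charge on C6, the charge on C5 and the charge on O10, all at the transition state.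

We go back to the two new bonds. Which has come further in the 3-cyanophenyl member, O4-C5 or C6-O10? In that structure, C6-O10 is further along than O4-C5 at the transition state of the 3-cyanophenyl member.

How evenly are the bonds changing in each member? We write the two values next to each other: the synchronicity at the transition state of the 3-cyanophenyl member, 0.56, is smaller than that at the transition state of the 1,3-dioxolan-2-yl member, 0.64.

Then we move to the end of the step, where the computed products stand against their starting molecules: the reaction energy in electronic energy between the separate, relaxed molecules of the two sides at ωB97M-V/def2-TZVP//B3LYP-D3(BJ)/def2-SVP in the gas phase for the 3-cyanophenyl member, -17.5 kcal/mol, is higher than that for the 1,3-dioxolan-2-yl member, -25.4 kcal/mol.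

We close the board with a second pair of barriers: the barrier in electronic energy above the separated molecules at B3LYP-D3(BJ)/def2-SVP in the gas phase for the 3-cyanophenyl member, 0.9 kcal/mol, is higher than that for the 1,3-dioxolan-2-yl member, -2.0 kcal/mol.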